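In `COC(=O)C[N+:8](=[CH2:2])[O-:1]` the nitrogen N8 carries the oxygen O1, the methylene end C2 and a side chain that ends in a methyl ester group. In `CCC[CH:7]=[CH2:6]` the carbon C7 bears a propyl group, and its neighbour C6 is a bare methylene end. One methylene stands between the ester group and N8, so that group sits on neither reacting end. The whole step is drawn as `COC(=O)C[N+:8](=[CH2:2])[O-:1].CCC[CH:7]=[CH2:6]>>CCC[C@@H:7]1[CH2:2][N:8](CC(=O)OC)[O:1][CH2:6]1`.

The step drawn here, read from left to right, is a 1,3-dipolar cycloaddition of a nitrone to an alkene.

Which bonds must change? Two bonds form, C2-C7 and O1-C6. C2-N8 drops to a single bond, and C7-C6 drops to a single bond. The atoms C2, N8, O1, C6 and C7 make up the five-membered ring of the product. The propyl group stays on C7, and the side chain with the ester stays on N8.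

How high should the climb be, and how much energy should the new ring return? The forecaster reasoned that the ester group would pull electron density from the nitrone and slightly raise the barrier toward a plain alkene. The forecaster reasoned that two pi bonds would be traded for two sigma bonds and a ring gained. It expected that trade to make the step clearly exothermic.

So how high is the barrier? The setting, unless another is named: electronic energy, ωB97M-V/def2-TZVP//B3LYP-D3(BJ)/def2-SVP, the gas phase, with a barrier measured from the separated molecules.

For the endo transition state the calculation finds a 13.5 kcal/mol barrier at ωB97M-V/def2-TZVP//B3LYP-D3(BJ)/def2-SVP in the gas phase, in electronic energy, above the separated molecules. On the height of the climb, the blind forecast of 15.0 kcal/mol for the barrier in electronic energy above the separated molecules at ωB97M-V/def2-TZVP//B3LYP-D3(BJ)/def2-SVP in the gas phase proved 1.5 kcal/mol too high, which counts as a hit.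

Does that height stay put at other levels on the same structures? One set of structures, the saddle point and the minima on both sides as optimised at B3LYP-D3(BJ)/def2-SVP, gives a barrier in electronic energy above the separated molecules in the gas phase of 7.9 kcal/mol at B3LYP-D3(BJ)/def2-SVP, 14.3 kcal/mol at M06-2X/def2-TZVP, 10.4 kcal/mol at PBE0-D3(BJ)/def2-TZVP, 12.9 kcal/mol at ωB97X-D/6-311+G(d,p) and 13.5 kcal/mol at ωB97M-V/def2-TZVP.

Take the levels in turn against the geometry's own. Set against B3LYP-D3(BJ)/def2-SVP, M06-2X/def2-TZVP//B3LYP-D3(BJ)/def2-SVP raises the barrier, counted from the separated molecules, by 6.4 kcal/mol; both barriers are in electronic energy in the gas phase. Next, set against B3LYP-D3(BJ)/def2-SVP, PBE0-D3(BJ)/def2-TZVP//B3LYP-D3(BJ)/def2-SVP raises the barrier, counted from the separated molecules, by 2.5 kcal/mol; both barriers are in electronic energy in the gas phase. Then, set against B3LYP-D3(BJ)/def2-SVP, ωB97X-D/6-311+G(d,p)//B3LYP-D3(BJ)/def2-SVP raises the barrier, counted from the separated molecules, by 5.0 kcal/mol; both barriers are in electronic energy in the gas phase.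

Where does the step lead?

The path ends with a reaction energy of -32.6 kcal/mol at ωB97M-V/def2-TZVP//B3LYP-D3(BJ)/def2-SVP in the gas phase, in electronic energy, between the minima at the two ends of the path. The geometry's own level gives a reaction energy of -26.9 kcal/mol at B3LYP-D3(BJ)/def2-SVP in the gas phase, in electronic energy, between the minima at the two ends of the path. The two sides show a reaction energy of -35.8 kcal/mol at ωB97M-V/def2-TZVP//B3LYP-D3(BJ)/def2-SVP in the gas phase, in electronic energy, between the separate, relaxed molecules of the two sides. The blind forecast of -30.0 kcal/mol for the reaction energy in electronic energy between the separate, relaxed molecules of the two sides at ωB97M-V/def2-TZVP//B3LYP-D3(BJ)/def2-SVP in the gas phase proved 5.8 kcal/mol too high.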